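In `Br[C:5]#[N+:2][O-:8].[CH2:9]=[S:3]>>Br[C:5]1=[N:2][O:8][CH2:9][S:3]1`, a bromine atom sits on C5, the carbon end of `[O-:8][N+:2]#[C:5]Br`, whose other end is O8; the drawing places a formal negative charge on O8 and a formal positive charge on N2. In the partner, `[CH2:9]=[S:3]`, C9 is a methylene end bearing two hydrogens, and S3 is a terminal atom joined to it by a double bond. As drawn, from left to right, this step is a 1,3-dipolar cycloaddition of a nitrile oxide to a thiocarbonyl group. The right side of the drawing is a single neutral molecule, `Br[C:5]1=[N:2][O:8][CH2:9][S:3]1`, with a five-membered ring. C5-S3 is a new bond, joining the bromine-bearing carbon to the sulfur. O8-C9 is the other new bond, joining the oxygen to the methylene carbon. No drawn bond is gone outright. C5-N2, triple on the left, is double on the right, and S3-C9 drops to a single bond. The formal charges on N2 and O8 are absent from the right side. Both reaction energies are differences between the separate, relaxed molecules of the two sides, product side less reactant side; in this class two molecules become one; geometries, harmonic frequencies and energies are all computed at B3LYP-D3(BJ)/def2-SVP in the gas phase; each species counts as an ideal gas at 1 atm, 298.15 K. A correction of +15.7 kcal/mol leads from this step's reaction energy of -48.1 kcal/mol in electronic energy to -32.4 kcal/mol in free energy. The entropy term alone comes to +13.5 kcal/mol: the product is one molecule where two moved and turned freely, and that motion is now vibration; the rest of the correction, +2.2 kcal/mol, is zero-point energy and thermal enthalpy. Over 22,021 computed steps of every class in which two molecules become one (up to 28 non-hydrogen atoms), the middle one of the corrections is +18.1 kcal/mol; four in five stay between +16.1 kcal/mol and +19.7 kcal/mol; for a similar step of a class not counted here: add 18.1 kcal/mol to its electronic reaction energy; margin 2.0 kcal/mol. That margin comes from the classes counted, most of them cycloadditions, and does not hold for every class: many steps that join two molecules add only about 15 kcal/mol. Counting this class alone, 71 steps give a median correction of +16.5 kcal/mol, four in five between +15.3 kcal/mol and +18.0 kcal/mol; this step lies inside that range. With the class known, add 16.5 kcal/mol to a further step's electronic reaction energy to get the one in free energy, with a margin of 1.5 kcal/mol (how far that range reaches from its median); neither margin says how accurate a reaction energy is at this level: each measures the spread of the correction. The coarser rule, worked on this step, gives -30.0 kcal/mol where the calculation has -32.4 kcal/mol: 2.4 kcal/mol apart, outside the coarser rule's margin of 2.0 kcal/mol. The class's rule, worked likewise: -48.1 kcal/mol plus 16.5 kcal/mol gives -31.6 kcal/mol, 0.8 kcal/mol from the computed -32.4 kcal/mol, inside the class's margin of 1.5 kcal/mol; here the class's rule comes nearer. This step's electronic reaction energy is better taken from ωB97M-V/def2-TZVP, which on the same geometries gives -56.3 kcal/mol.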